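Which bonds have to be made and broken, and between which labelled atoms, in `CN(C)C(=O)[C@@H:1]1[CH2:8][CH2:6][C:2]1=O>>CN(C)C(=O)[CH:1]=[CH2:8].O=[C:2]=[CH2:6]`?

As drawn, from left to right, this step is a [2+2] cycloreversion of a cyclobutanone to a ketene and an alkene.

Two bonds break: C6-C8 and C1-C2. C6-C2 and C8-C1 stand as single bonds in the reactant, and each rises to a double bond.

How do these four bonds lie in the reactant? In `CN(C)C(=O)[C@@H:1]1[CH2:8][CH2:6][C:2]1=O` they make up the whole four-membered ring, which runs from C1 through C8 and C6 to C2 and closes back onto C1. The two bonds that break share no atom. The two bonds that rise to double bonds share no atom either.

What sits at each reacting atom? C2 is the carbonyl carbon of the ring ketone: it carries a doubly bound oxygen and no hydrogen. C6 and C8 are methylene carbons with two hydrogens each. C1 carries one hydrogen and the dimethylamide group, attached through the amide carbonyl carbon, and the amide nitrogen bears two methyl groups. C1 is the one stereocentre of the drawn reactant.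

Which atoms stay as they are? Every hydrogen remains on its carbon. The oxygen on C2 remains doubly bound to C2, and the dimethylamide group keeps all of its bonds.

What stands at the end? The ring is gone, and two molecules take its place. The alkene `[CH2:8]=[CH:1]C(=O)N(C)C` has its double bond between C8 and C1, with C8 now a terminal methylene and C1 bearing the dimethylamide group and one hydrogen. The ketene `[CH2:6]=[C:2]=O` has C2 doubly bound to both C6 and oxygen, with C6 as its terminal methylene.

In this class one molecule passes through the saddle point; level, geometries and harmonic frequencies: B3LYP-D3(BJ)/def2-SVP; an ideal gas, 298.15 K, 1 atm; barriers count from the reactant at its lowest located minimum. Added here are the changes in zero-point energy and thermal enthalpy and the entropy term, which is minus the temperature times the change in entropy. The barrier goes from 50.3 kcal/mol in electronic energy to 48.1 kcal/mol in free energy: by -2.2 kcal/mol. One molecule keeps its translation and nearly all its rotation: the entropy term alone comes to -0.1 kcal/mol. 44 reactions of the class are counted: their median correction is -1.9 kcal/mol, and four of five run from -2.7 kcal/mol to -1.4 kcal/mol; here it lies inside that range. What to try on a further reaction of the class: take off 1.9 kcal/mol, allow a margin of 0.8 kcal/mol; at least four cases in five stayed inside that. What the median correction gives here, 48.4 kcal/mol, misses the computed 48.1 kcal/mol by 0.3 kcal/mol: inside the margin.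

How often such an estimate holds was counted on some computed cases of the class; for further cases it may hold less often.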